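`C[C:9]([O:6][C@@H:3](C(N)=O)[CH:7]=[CH2:5])=[CH2:8]>>C[C:9](=[O:6])[CH2:8][CH2:5]/[CH:7]=[CH:3]\C(N)=O`

`COC(OC)[C@@H:3]([CH:7]=[CH2:5])[O:6][C:9](C)=[CH2:8]>>COC(OC)/[CH:3]=[CH:7]\[CH2:5][CH2:8][C:9](C)=[O:6]`

The two reactions shown share their class: either one, taken from left to right as drawn, is a Claisen-type [3,3]-sigmatropic rearrangement of an allyl vinyl or allyl aryl ether, sulfide or amine.

One group separates the two reactions: the carbamoyl member, drawn first, has a carbamoyl group on C3, and the dimethoxymethyl member, drawn second, has a dimethoxymethyl group there. On the left-hand side of each reaction stands an ether. O6 links C3 to C9. C9 carries a methyl group and a double bond to C8, and C3 carries the varied group and C7, which is double-bonded to C5. On the right-hand side stands an open-chain ketone that also holds an alkene: the carbonyl group is C9-O6, the methylene carbons C8 and C5 stand in a row, and C7 is double-bonded to C3. Both members change the same bonds. The right-hand side has a new bond C8-C5, and O6-C3 is lost. C9-O6 rises to a double bond, and so does C3-C7. C8-C9 drops to a single bond, as does C7-C5. The varied group sits directly on C3 on both sides: on the left, on the atom that holds O6; on the right, on one end of the double bond C3-C7.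

In the solvent model no structure is relaxed again: reactants and products stand as optimised in the gas phase; both reaction energies are defined alike: the difference between the reactant and the product, each at its lowest located minimum, with the left-hand side subtracted; reaction energies are ranked with their signs, the more negative being the lower, and not ranked at 1.0 kcal/mol or less apart; the level B3LYP-D3(BJ)/def2-SVP and electronic energy are common to the four reaction energies.

In the gas phase, -24.4 kcal/mol is computed as the reaction energy of the carbamoyl member, -19.3 kcal/mol as that of the dimethoxymethyl member; the two differ by 5.1 kcal/mol, with the carbamoyl member the lower.

In a conductor-like polarizable continuum model of acetonitrile the carbamoyl member shows a reaction energy of -26.3 kcal/mol, the dimethoxymethyl member one of -21.1 kcal/mol: the carbamoyl member is lower in reaction energy by 5.2 kcal/mol.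

On paper, the dimethoxymethyl member's reaction forwards and the carbamoyl member's backwards add up to an exchange, whose energy is the dimethoxymethyl member's reaction energy less the carbamoyl member's.

The step from the gas phase to the conductor-like model of acetonitrile changes the reaction energy of the carbamoyl member by -1.9 kcal/mol and that of the dimethoxymethyl member by -1.8 kcal/mol; that takes the difference from +5.1 kcal/mol to +5.2 kcal/mol: a change of 0.1 kcal/mol.

From 1,515 reactions of this class 1,477 pairs were formed and counted: the median sizes are 1.1 kcal/mol for the shift of a reaction energy and 0.5 kcal/mol for the change of a difference; in eight pairs out of ten the change stays at 1.1 kcal/mol or less; of 1,083 pairs with a lower member in the gas phase, that member is still the lower in the conductor-like model of acetonitrile in 952, the other one in none, and the call is too close in 131; this pair was itself counted.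

On a further pair from this class, the difference in the gas phase serves as the estimate in the conductor-like model of acetonitrile, to within 1.1 kcal/mol eight times out of ten; the ranking is kept in 952 of 1,083 ranked pairs; the 0.5 kcal/mol of a difference compares with 1.1 kcal/mol for a reaction energy on its own: at least double; the counts compare one setting with the other and give no verdict on the continuum model.

Carried over unchanged, this pair's difference would be off by 0.1 kcal/mol, within the 1.1 kcal/mol allowed; the carbamoyl member stays the lower member, in the gas phase and in the conductor-like model of acetonitrile.

How often such an estimate holds was counted on some computed cases of the class; for further cases it may hold less often.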